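`Oc1c[cH:4][n:9][nH]1`

N9-H4 forms and C4-H4 breaks in `Oc1c[cH:4][n:9][nH]1>>O[c+]1c[c-:4][nH:9][nH]1`. A hydrogen-nitrogen bond forms and a carbon-hydrogen bond breaks: this step and the other members of its class, steps that start from one molecule, taken from two public data sets and computed anew, share this pattern of bonds. For the class it counts which bonds change and which of them share an atom, nothing else in the molecule; no member has more than 9 non-hydrogen atoms.

For my own reference, the reactant is a hydroxypyrazole: a five-membered ring of three carbons and two adjacent nitrogens, neutral, with no formal charges drawn. Start at the carbon bearing the hydroxy group. One ring neighbour of this carbon is the nitrogen that carries a hydrogen, and its other ring neighbour is an unlabelled carbon with one hydrogen of its own. That unlabelled carbon is bonded to C4. C4 carries H4 as its one hydrogen and has N9 as its next ring neighbour. N9 bears no hydrogen in the reactant and closes the ring path through the nitrogen that does. Worth remembering: H4 is the atom shared by both changing bonds, and C4 and N9 are directly joined, so the hydrogen ends on the ring neighbour of the carbon it starts on.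

New in the product: N9 bears the former H4, which puts a hydrogen on each nitrogen. C4 bears no hydrogen and is drawn with a formal negative charge, while the carbon bearing the hydroxy group is drawn with a formal positive charge. The unlabelled carbon separates these two charged carbons.

Measured from the minimum at the reactant end of the path, the two barriers share one level, B3LYP-D3(BJ)/def2-SVP in the gas phase, which also gave geometries and harmonic frequencies; in this class one molecule passes through the saddle point. To the electronic barrier is added the change in zero-point energy, the energy that a molecule's vibrations keep even at absolute zero. This step has an electronic barrier of 79.0 kcal/mol; with zero-point energy it stands at 75.2 kcal/mol: a correction of -3.8 kcal/mol. Among 197 steps of this class the correction runs from -4.3 kcal/mol to -3.2 kcal/mol in four cases of five, with -3.7 kcal/mol as its median; the step told here lies inside that range. Taking 3.7 kcal/mol off the electronic barrier of each of these steps gave the one with zero-point energy to within 0.6 kcal/mol in at least four cases in five: the margin to keep. On this step the rule predicts 75.3 kcal/mol, the calculation finds 75.2 kcal/mol, 0.1 kcal/mol away, inside the margin.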